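Student: If I quote a barrier for this elimination, how much does the number depend on the level it comes from?

Tutor: Start with the structure, `C[C:8](=[O:2])[O:7][CH2:1][CH2:9]C#N`. An acetate group is tied through its ester oxygen O7 to the methylene carbon C1. Next to C1 sits C9, which bears a cyano group and the hydrogen H9. On the acetate side, the carbonyl carbon C8 carries a methyl group, the carbonyl oxygen O2 and O7.

The products are `C[C:8]([OH:2])=[O:7]` and `N#C[CH:9]=[CH2:1]`. Reading across, H9 ends up on O2, so H9-O2 forms and H9-C9 breaks. The ester link C1-O7 breaks as well. What remains of the carbon chain is an alkene: C9-C1 rises to a double bond. Within the acetate the two oxygens swap roles: O7-C8 rises to a double bond, and C8-O2 drops to a single bond. At the saddle point the reacting atoms form a ring of six atoms: H9, O2, C8, O7, C1 and C9.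

Now your question splits into parts. How high is the climb to that saddle point? What does each other functional give on the same set of optimised structures? And by how much does each move the number against the level that found the geometries?

One convention before any energy: what follows is electronic energy at B3LYP-D3(BJ)/def2-SVP in the gas phase wherever nothing else is named, with each barrier counted from the reactant at its lowest located minimum.

For the barriers, the saddle point and the minima were optimised once, and the other levels are single points on those structures. The calculation finds that on the geometries optimised at B3LYP-D3(BJ)/def2-SVP, the saddle point's and those of the minima on both sides, the barrier in electronic energy above the reactant at its lowest located minimum in the gas phase comes to 42.2 kcal/mol at B3LYP/def2-SVP, 47.0 kcal/mol at M06-2X/def2-SVP, 45.8 kcal/mol at ωB97M-V/def2-SVP, 45.8 kcal/mol at ωB97X-D/def2-SVP and 42.2 kcal/mol at B3LYP-D3(BJ)/def2-SVP.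

Next, the energy of the step from one side to the other. At the geometry's own level the calculation gives a reaction energy of 19.3 kcal/mol in electronic energy between the separate, relaxed molecules of the two sides at B3LYP-D3(BJ)/def2-SVP in the gas phase. With the dispersion term left off, it gives a reaction energy of 15.5 kcal/mol in electronic energy between the separate, relaxed molecules of the two sides at B3LYP/def2-SVP//B3LYP-D3(BJ)/def2-SVP in the gas phase. The next functional yields a reaction energy of 21.7 kcal/mol in electronic energy between the separate, relaxed molecules of the two sides at M06-2X/def2-SVP//B3LYP-D3(BJ)/def2-SVP in the gas phase. Then come a reaction energy of 22.1 kcal/mol in electronic energy between the separate, relaxed molecules of the two sides at ωB97M-V/def2-SVP//B3LYP-D3(BJ)/def2-SVP in the gas phase and a reaction energy of 21.5 kcal/mol in electronic energy between the separate, relaxed molecules of the two sides at ωB97X-D/def2-SVP//B3LYP-D3(BJ)/def2-SVP in the gas phase.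

Now the shifts of the barrier, in the same order of levels. According to the calculation, going from B3LYP-D3(BJ)/def2-SVP to B3LYP/def2-SVP//B3LYP-D3(BJ)/def2-SVP, in electronic energy in the gas phase, moves the barrier, counted from the reactant at its lowest located minimum, by 0.1 kcal/mol, which counts as about the same. For the next functional, going from B3LYP-D3(BJ)/def2-SVP to M06-2X/def2-SVP//B3LYP-D3(BJ)/def2-SVP, in electronic energy in the gas phase, raises the barrier, counted from the reactant at its lowest located minimum, by 4.8 kcal/mol. Then, going from B3LYP-D3(BJ)/def2-SVP to ωB97M-V/def2-SVP//B3LYP-D3(BJ)/def2-SVP, in electronic energy in the gas phase, raises the barrier, counted from the reactant at its lowest located minimum, by 3.6 kcal/mol. Finally, going from B3LYP-D3(BJ)/def2-SVP to ωB97X-D/def2-SVP//B3LYP-D3(BJ)/def2-SVP, in electronic energy in the gas phase, raises the barrier, counted from the reactant at its lowest located minimum, by 3.6 kcal/mol.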